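How close does a forecast made from the structures alone come to the calculated transition state of this step?

Begin with what the forecaster could see and what it could not. It could see the drawn structures, the bonds that change, the level and the medium; it could see no number from the calculation. Here is the drawing it worked from: `FC(F)(F)/[CH:2]=[CH:1]/COC/[CH:7]=[CH:6]/[C:5](F)=[CH2:8]>>FC(F)(F)[C@@H:2]1[CH2:8][C:5](F)=[CH:6][C@@H:7]2COC[C@H:1]21`. As drawn, from left to right, this step is an intramolecular Diels-Alder reaction.

Let us read that drawing slowly, atom by atom, as you would at your desk. C1 and C2 share a double bond, and C2 carries the trifluoromethyl group. C1 is joined through a short chain of carbon, oxygen and carbon to C7. From C7 a diene runs on through C6 and C5 to the methylene end C8, with a fluorine on C5. Two new bonds form, C7-C1 and C8-C2. C5-C6 rises to a double bond, and C8-C5, C6-C7 and C2-C1 each drop to a single bond. Notice that C7 and C1 stand at the two ends of the short chain, whereas C8 and C2 are the pair that the chain does not tie directly. The product as drawn holds a six-membered ring fused to a five-membered ring that contains the oxygen.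

Now follow the forecaster. The forecaster reasoned that the short chain would pull C7 and C1 towards each other. The forecaster expected C7-C1 to be the tighter of the two new bonds at the saddle point. It expected C8-C2 to stay long. The forecaster thought the trifluoromethyl group would add to the reluctance of C2 to close. With one bond advanced and the other long, the transition state should sit in the central region between reactant and product. The fluorine and the trifluoromethyl group were both expected to tax the reaction mildly. The forecaster argued that closing two rings at once would cost entropy. It judged the free-energy barrier from these costs.

Keep those guesses in mind while we go through the calculation one item at a time, and ask of each number which question it answers. The saddle point has a single imaginary frequency of 418i cm-1, and the path has a single stage. C7-C1 makes up 45% of the stretching of the two forming bonds in the imaginary mode, while C8-C2 makes up 55% of the stretching of the two forming bonds in the imaginary mode.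

The lengths come next, and a yardstick helps. In the finished ring the calculation has C7-C1 measuring 1.53 Å at the product end of the path. The saddle point has C7-C1 measuring 2.16 Å at the transition state, and the forecast of 2.15 Å for C7-C1 came out 0.01 Å too short, which counts as a hit. The other new bond reaches C8-C2 measuring 1.54 Å at the product end of the path. Back at the saddle point stands C8-C2 measuring 2.36 Å at the transition state; the forecast of 2.55 Å for C8-C2 came out 0.19 Å too long. C7-C1 at the transition state, 2.16 Å, is shorter than C8-C2, 2.36 Å.

A length tells only part of the story, so look at the bonding as well. Charges are IAO charges and bond orders are Wiberg bond orders in the IAO basis, at B3LYP-D3(BJ)/def2-SVP. How far have the two new bonds come? The bond order of C8-C2 at the transition state, 0.32, and that of C7-C1, 0.35, are about the same, and at the transition state, C7-C1 and C8-C2 are about equally far along. The two forming bonds have made 34% of their change in bond order on average at the transition state. The saddle point carries a C8-C5 bond order of 1.49, a C6-C7 bond order of 1.48 and a C2-C1 bond order of 1.49. The bond between the inner diene carbons, the one that becomes the new double bond, has a C5-C6 bond order of 1.32.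

Where, then, does the transition state lie on the way from reactant to product? The blind forecast that the transition state would be central does not hold: this is an early transition state.

That leaves the energy, the last item on our list. Unless something else is named, barriers are counted from the reactant at its lowest located minimum and given in free energy (harmonic, 1 atm), in the gas phase, at M06-2X/def2-TZVP//B3LYP-D3(BJ)/def2-SVP. Across the step the calculation gives a reaction energy of -26.7 kcal/mol between the reactant and the product, each at its lowest located minimum, in free energy (harmonic, 1 atm) at M06-2X/def2-TZVP//B3LYP-D3(BJ)/def2-SVP in the gas phase. Reaching the saddle point takes a 32.3 kcal/mol barrier above the reactant at its lowest located minimum, in free energy (harmonic, 1 atm) at M06-2X/def2-TZVP//B3LYP-D3(BJ)/def2-SVP in the gas phase. The blind forecast of 27.0 kcal/mol for the barrier in free energy (harmonic, 1 atm) above the reactant at its lowest located minimum at M06-2X/def2-TZVP//B3LYP-D3(BJ)/def2-SVP in the gas phase came out 5.3 kcal/mol too low.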